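Two molecules stand on the left of the arrow and one on the right: `[CH:6]#[N+:4][CH2-:3].COC(OC)[C:5]1=[CH:8]CCC1>>COC(OC)[C@:5]12CCC[C@H:8]1[CH:6]=[N:4][CH2:3]2`. In `[CH:6]#[N+:4][CH2-:3]` the line of atoms runs from C6, which carries one hydrogen and a triple bond to N4, through N4 with its positive formal charge, to C3, a methylene end with a negative formal charge. In `COC(OC)[C:5]1=[CH:8]CCC1` the double bond between C5 and C8 lies in a five-membered ring. C5 bears a carbon with two methoxy groups on it, and C8 bears one hydrogen.

Which bonds does the drawing change? C6-C8 forms and C3-C5 forms, C8-C5 drops to a single bond, and C6-N4 drops from a triple to a double bond. The product `COC(OC)[C@:5]12CCC[C@H:8]1[CH:6]=[N:4][CH2:3]2` has two five-membered rings that share C5 and C8, and the carbon with the two methoxy groups is still attached to C5. As drawn, from left to right, this step is a 1,3-dipolar cycloaddition of a nitrile ylide to an alkene.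

Two questions stay open at this point: how high does the saddle point of this step lie, and how far does that number differ from level to level?

Where do the structures come from? The saddle point and the minima on both sides were optimised at B3LYP-D3(BJ)/def2-SVP, and each other level here is a single point on those structures. The level is B3LYP-D3(BJ)/def2-SVP in the gas phase, the energies are given in electronic energy and a barrier is counted from the separated molecules, unless something else is named.

What, then, is the height of the saddle point at the level of the optimisation? The calculation gives a barrier that comes to 7.0 kcal/mol in electronic energy above the separated molecules at B3LYP-D3(BJ)/def2-SVP in the gas phase. For the two ends of the step, it finds a reaction energy of -71.1 kcal/mol in electronic energy between the separate, relaxed molecules of the two sides at B3LYP-D3(BJ)/def2-SVP in the gas phase.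

What does a single point at B3LYP-D3(BJ)/def2-TZVP give for the same step? This calculation arrives at a barrier that comes to 9.7 kcal/mol in electronic energy above the separated molecules at B3LYP-D3(BJ)/def2-TZVP//B3LYP-D3(BJ)/def2-SVP in the gas phase. With B3LYP-D3(BJ)/def2-SVP as the reference, B3LYP-D3(BJ)/def2-TZVP//B3LYP-D3(BJ)/def2-SVP gives a barrier, counted from the separated molecules, that is 2.7 kcal/mol higher, in electronic energy in the gas phase. The two ends of the step now stand at a reaction energy of -65.3 kcal/mol in electronic energy between the separate, relaxed molecules of the two sides at B3LYP-D3(BJ)/def2-TZVP//B3LYP-D3(BJ)/def2-SVP in the gas phase.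

And a single point at M06-2X/6-311+G(d,p), the remaining level? Here the computed result is a barrier that comes to 9.1 kcal/mol in electronic energy above the separated molecules at M06-2X/6-311+G(d,p)//B3LYP-D3(BJ)/def2-SVP in the gas phase. With B3LYP-D3(BJ)/def2-SVP as the reference, M06-2X/6-311+G(d,p)//B3LYP-D3(BJ)/def2-SVP gives a barrier, counted from the separated molecules, that is 2.1 kcal/mol higher, in electronic energy in the gas phase. For the two ends of the step, the last single points yield a reaction energy of -76.6 kcal/mol in electronic energy between the separate, relaxed molecules of the two sides at M06-2X/6-311+G(d,p)//B3LYP-D3(BJ)/def2-SVP in the gas phase.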